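`c1cc([C:9]([CH2:6][O:5][CH:7]=[CH2:4])=[CH2:3])ccn1`

Two bonds carry this rearrangement: C4-C3 forms and O5-C6 breaks. The starting material is `c1cc([C:9]([CH2:6][O:5][CH:7]=[CH2:4])=[CH2:3])ccn1`, an ether whose oxygen O5 links the vinyl group C7, C4 to the methylene C6. C6 hangs on C9, the carbon that also bears the pyridine ring and the terminal methylene C3. The product is `c1cc([C:9](=[CH2:6])[CH2:3][CH2:4][CH:7]=[O:5])ccn1`.

Reading the two drawings side by side, the other four changes come out directly. C7-O5 rises to a double bond, which gives the aldehyde. C6-C9 rises to a double bond, which gives the new terminal alkene next to the pyridine ring. C4-C7 drops to a single bond. C9-C3 drops to a single bond. Six atoms take part: C3, C4, C7, O5, C6 and C9. At the saddle point the reacting atoms form a ring of six atoms, and its shape is a chair.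

The geometries of the saddle point and of the minima on both sides were optimised at B3LYP-D3(BJ)/def2-SVP in the gas phase. The other levels are single points on those geometries. How high is the barrier, and how far does the number differ from one level to another? What does the reaction energy come to at each of them?

A word on bookkeeping comes before any energy: barriers are counted from the reactant at its lowest located minimum; unless something else is named they are given in electronic energy, in the gas phase, at B3LYP-D3(BJ)/def2-SVP.

The shifts come ahead of the barriers themselves. For this chair saddle point, in electronic energy in the gas phase, the change from B3LYP-D3(BJ)/def2-SVP to M06-2X/6-31G(d)//B3LYP-D3(BJ)/def2-SVP raises the barrier, counted from the reactant at its lowest located minimum, by 4.6 kcal/mol. Turning to the third level, in electronic energy in the gas phase, the change from B3LYP-D3(BJ)/def2-SVP to ωB97X-D/6-311+G(d,p)//B3LYP-D3(BJ)/def2-SVP raises the barrier, counted from the reactant at its lowest located minimum, by 4.1 kcal/mol.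

Now the barriers in the same order of levels: keeping the structures of the saddle point and of the minima on both sides as B3LYP-D3(BJ)/def2-SVP gave them, the barrier in electronic energy above the reactant at its lowest located minimum in the gas phase is 26.0 kcal/mol at B3LYP-D3(BJ)/def2-SVP, 30.6 kcal/mol at M06-2X/6-31G(d) and 30.0 kcal/mol at ωB97X-D/6-311+G(d,p).

That leaves the energy balance between ether and aldehyde. At the geometry's own level the calculation gives a reaction energy of -17.9 kcal/mol in electronic energy between the separate, relaxed molecules of the two sides at B3LYP-D3(BJ)/def2-SVP in the gas phase. The second level yields a reaction energy of -17.3 kcal/mol in electronic energy between the separate, relaxed molecules of the two sides at M06-2X/6-31G(d)//B3LYP-D3(BJ)/def2-SVP in the gas phase. The third level returns a reaction energy of -20.6 kcal/mol in electronic energy between the separate, relaxed molecules of the two sides at ωB97X-D/6-311+G(d,p)//B3LYP-D3(BJ)/def2-SVP in the gas phase.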